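`C[C@@:8]1(c2c(F)c(F)c(F)c(F)c2F)[CH:1]=[CH:7][O:2]1>>C/[C:8](c1c(F)c(F)c(F)c(F)c1F)=[CH:1]/[CH:7]=[O:2]`

`C[C@:8]1(c2ccc(Br)cc2)[CH:1]=[CH:7][O:2]1>>C/[C:8](c1ccc(Br)cc1)=[CH:1]/[CH:7]=[O:2]`

Each of the two reactions drawn here, read from left to right, is a four-electron ring opening of a 2H-oxete.

The single change between the two structures is the aryl group on C8: a benzene ring bearing five fluorine atoms in the pentafluorophenyl member, and a benzene ring bearing one bromine atom, on the carbon opposite the point of attachment, in the 4-bromophenyl member. Each reactant contains a four-membered ring of one oxygen and three carbons. In that ring, O2 is bonded to C7 and to C8, and C7 is joined to C1 by a double bond. C8 is the saturated ring carbon: besides its bonds to O2 and C1, it bears a methyl group and the aryl group. The reaction is the same in both members. O2-C8 breaks and the ring opens, while no bond forms between atoms that were unbonded. C7-C1 drops to a single bond, C1-C8 rises to a double bond, and O2-C7 rises to a double bond. The changed group therefore sits directly on C8, an atom of the breaking bond, and its own bond to C8 stays intact. Each product is an open-chain unsaturated aldehyde, in which C7 is the aldehyde carbon and O2 the carbonyl oxygen. The carbon-carbon double bond between C1 and C8 adjoins the aldehyde carbon, and C8 keeps the methyl group and the aryl group.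

Each structure is the one optimised in the gas phase, and the solvent model is laid on it by a single point; the two barriers have one kind of zero: the reactant at its lowest located minimum; the numbers compared are electronic energies at B3LYP-D3(BJ)/def2-SVP; at 1.0 kcal/mol or less a gap counts as too close to call.

In the gas phase one finds a barrier of 23.9 kcal/mol for the pentafluorophenyl member and of 21.4 kcal/mol for the 4-bromophenyl member; the gap is 2.5 kcal/mol, and the lower barrier is the 4-bromophenyl member's.

The pentafluorophenyl member's barrier stands at 23.1 kcal/mol and the 4-bromophenyl member's at 20.2 kcal/mol in a conductor-like polarizable continuum model of toluene: the two lie 2.9 kcal/mol apart, and the 4-bromophenyl member has the lower barrier.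

Going from the gas phase to the conductor-like model of toluene, the barrier of the pentafluorophenyl member moves by -0.8 kcal/mol, that of the 4-bromophenyl member by -1.2 kcal/mol; the 4-bromophenyl member's barrier less the pentafluorophenyl member's makes a gap of -2.5 kcal/mol before the change and of -2.9 kcal/mol after, a move of 0.4 kcal/mol.

Over 368 counted pairs, made of 264 reactions of this class, 1.0 kcal/mol is the median size of a barrier's move and 0.2 kcal/mol that of a gap's; eight of ten gaps move by 0.5 kcal/mol or less; of the 296 pairs whose gap is called in the gas phase, the order is kept in the conductor-like model of toluene by 289, turned round by none and too close to call for 7; this pair is among those counted.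

Should a further pair of this class come up, the gap in the gas phase carries over to the conductor-like model of toluene as it is, within 0.5 kcal/mol in eight cases of ten; the barriers themselves move at least twice as far: 1.0 kcal/mol in the median against 0.2 kcal/mol; these numbers are on the change of medium alone, not on how true the continuum model is.

Here the gap moves by 0.4 kcal/mol and so lies within the 0.5 kcal/mol that eight of ten keep; and the order stands: the lower barrier is the 4-bromophenyl member's in the gas phase and in the conductor-like model of toluene.

How often such an estimate holds was counted on some computed cases of the class; for further cases it may hold less often.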